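Look at the reacting atoms in `[CH:5]#[N+:2][NH-:8].C[CH:7]=[O:9]>>C[C@@H:7]1[NH:8][N:2]=[CH:5][O:9]1`: you find one hydrogen on C5, one on N8, and a methyl group with a hydrogen on C7. As drawn, from left to right, this step is a 1,3-dipolar cycloaddition of a nitrile imine to a carbonyl group. What is each molecule? On the left stands the nitrile imine, a chain of three atoms: C5 at one end, N2 in the middle with a formal positive charge, N8 at the other end with a formal negative charge. Its partner is acetaldehyde, with C7 double-bonded to O9. Which bonds change? C5-O9 forms and N8-C7 forms, and these two new bonds close a ring of five atoms in the product. O9-C7 drops to a single bond. C5-N2, a triple bond on the left, stands as a double bond on the right. The product carries no formal charge, and C7 is a stereocentre in it as drawn. Every barrier here is an electronic energy at B3LYP-D3(BJ)/def2-SVP; every barrier is taken from the separated molecules; the structures are the gas-phase ones throughout, and a solvent model is laid on them in single-point calculations. This step's barrier stands at 5.9 kcal/mol in the gas phase and at 7.5 kcal/mol in a conductor-like polarizable continuum model of toluene, and the shift is +1.6 kcal/mol. Looking at all 54 counted steps of this class, this change of medium moves the barrier by +1.6 kcal/mol in the median; +1.0 kcal/mol to +2.1 kcal/mol covers eight of ten steps; this step belongs to those counted and lies within that span. Should a further step of the class come up, to get the barrier in the conductor-like model of toluene, add 1.6 kcal/mol to the one in the gas phase; the margin on that is 0.6 kcal/mol, the farthest that the span runs from its median; the margin takes up the spread of the shift: how near a continuum model comes to a real solvent is another matter. Put to this step, the rule gives 5.9 kcal/mol plus 1.6 kcal/mol, or 7.5 kcal/mol: to the tenth the barrier computed in the conductor-like model of toluene; the barrier in the gas phase, left as it is, lies 1.6 kcal/mol from the value computed in the conductor-like model of toluene.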